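In the reaction `CC(C)(C)[C:3]1=[CH:7][C@H:6]2[N:8]=[N:2][C@:5]1(C)[N:1]=[N:10]2>>CC(C)(C)[c:3]1[c:5](C)[n:2][n:8][cH:6][cH:7]1.[N:10]#[N:1]` the bridgehead C5 carries a methyl group and the bridgehead C6 carries a hydrogen. Each of these two carbons loses a bond to nitrogen: C5-N1 breaks and N10-C6 breaks. N1 and N10 leave as dinitrogen, `N#N`, while N2 and N8 stay in the ring. The product `C[c:5]1[n:2][n:8][cH:6][cH:7][c:3]1C(C)(C)C` keeps a six-membered ring. C3, the alkene carbon bonded to C5, carries the tert-butyl group. The second member, `C[Si](C)(C)C[C:3]1=[CH:7][C@H:6]2[N:8]=[N:2][C@:5]1(C)[N:1]=[N:10]2`, differs at that one position, where a (trimethylsilyl)methyl group stands on C3. The varied group therefore sits next to a reacting atom, on a carbon that loses no bond as drawn.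

The forecaster reasoned that neither group would touch a breaking bond directly. It expected a group in this position to modulate the barrier only weakly. The forecaster pictured the tert-butyl group pushed toward the methyl on C5 as the ring flattened. The forecaster pictured the (trimethylsilyl)methyl group swinging its silyl mass away from that methyl on a flexible methylene hinge. It reasoned that the carbon-silicon bond could also donate slightly into the developing pi system. The forecaster judged both effects second-order. It reasoned that cleavage of the two carbon-nitrogen bonds would set the barrier in both members. The forecaster expected the two barriers to come out about the same, with a small gap and the (trimethylsilyl)methyl member marginally lower.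

Read every energy as electronic energy at ωB97M-V/def2-TZVP on geometries from B3LYP-D3(BJ)/def2-SVP in the gas phase unless the sentence names something else, and every barrier as measured from the reactant at its lowest located minimum. The blind forecast that the two barriers would come out about the same does not hold: the barrier in electronic energy above the reactant at its lowest located minimum at ωB97M-V/def2-TZVP//B3LYP-D3(BJ)/def2-SVP in the gas phase for the (trimethylsilyl)methyl member, 3.4 kcal/mol, is higher than that for the tert-butyl member, 1.9 kcal/mol. On the size of the difference, the blind forecast of 0.6 kcal/mol for the gap between the two barriers in electronic energy above the reactant at its lowest located minimum at ωB97M-V/def2-TZVP//B3LYP-D3(BJ)/def2-SVP in the gas phase came out 0.9 kcal/mol too small. For the change of group on C3, the barrier in electronic energy above the reactant at its lowest located minimum at ωB97M-V/def2-TZVP//B3LYP-D3(BJ)/def2-SVP in the gas phase of the (trimethylsilyl)methyl member lies 1.5 kcal/mol above that of the tert-butyl member.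

The transition states come next. Bond orders are Wiberg bond orders in the IAO basis, at B3LYP-D3(BJ)/def2-SVP. The inquiry begins at C5, the neighbour of the varied group. The bond to ask about there is C5-N1, and N10-C6 at the other bridgehead stands beside it. C5-N1 at the transition state of the tert-butyl member, 1.70 Å, and N10-C6, 1.67 Å, are about the same, and C5-N1 and N10-C6 are about equally far along at the transition state of the tert-butyl member. Turning to the silicon-bearing group, C5-N1 at the transition state of the (trimethylsilyl)methyl member, 1.69 Å, and N10-C6, 1.68 Å, are about the same, and at the transition state of the (trimethylsilyl)methyl member, C5-N1 and N10-C6 are about equally far along. Across the pair, the two members are about the same in the C5-N1 distance, the N10-C6 distance, the mean share of their change in bond order that the two breaking bonds have made and the synchronicity, all at the transition state. As for the position along the path, the transition state is early in both members.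

The step ends with the separated ring and dinitrogen. For that end point, the reaction energy in electronic energy between the separate, relaxed molecules of the two sides at ωB97M-V/def2-TZVP//B3LYP-D3(BJ)/def2-SVP in the gas phase for the (trimethylsilyl)methyl member, -61.8 kcal/mol, is lower than that for the tert-butyl member, -59.8 kcal/mol. On the level that supplied the geometries, the barrier in electronic energy above the reactant at its lowest located minimum at B3LYP-D3(BJ)/def2-SVP in the gas phase for the tert-butyl member, 1.0 kcal/mol, is lower than that for the (trimethylsilyl)methyl member, 2.7 kcal/mol.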